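`C[C:6](C)=[N+:8]=[N-:7].CCC[C:9]#[N:2]`

The ring where the bonds change has five atoms: C6, N8, N7, N2 and C9. Drawn out for the propyl member, the reaction is `C[C:6](C)=[N+:8]=[N-:7].CCC[C:9]#[N:2]>>CCC[C:9]1=[N:2][N:7]=[N:8][C:6]1(C)C`. Reading it forward: `C[C:6](C)=[N+:8]=[N-:7]` brings C6, N8 and N7 in a row, with two methyl groups on C6, and the cyano group of `CCC[C:9]#[N:2]` brings C9 and N2. Two bonds form, C6-C9 and N7-N2, in the same step. C6-N8 drops to a single bond. The triple bond C9-N2 stands as a double bond in the drawn ring.

Second member: the partner with C6 stays as it is, and the nitrile becomes `COC[C:9]#[N:2]`. The one change is the group on C9, propyl in one member and methoxymethyl in the other. Going out from C9, the methylene stays in both, and an oxygen stands where the propyl chain has its middle carbon. So the change sits directly on a ring atom, on the carbon that receives the new bond from C6, and the oxygen is two bonds away from that carbon.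

Open questions for later me. What does this swap do to the barrier? What happens at the transition state? Where does each member end up?

Barrier first. Unless something else is named, an energy here is an electronic energy at ωB97M-V/def2-TZVP on geometries from B3LYP-D3(BJ)/def2-SVP in the gas phase and a barrier is counted from the separated molecules. In the calculation, going from the propyl member to the methoxymethyl member lowers the barrier in electronic energy above the separated molecules at ωB97M-V/def2-TZVP//B3LYP-D3(BJ)/def2-SVP in the gas phase by 3.0 kcal/mol, from 19.3 kcal/mol to 16.3 kcal/mol.

Now the two transition states. The bond orders are of Wiberg's kind, in the IAO basis, at B3LYP-D3(BJ)/def2-SVP. The changed group stands on C9. The bond to ask about next is C6-C9: how long is it at the saddle point, and how far has it come? N7-N2 gets the same two questions, with N2 joined directly to C9. And how evenly do the two new bonds change? Side by side, the two members are about the same in the C6-C9 distance, the N7-N2 distance, the mean share of their change in bond order that the two forming bonds have made and the synchronicity, all at the transition state. Then the position on the path: the transition state is early in both members.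

Where does the step end? The rings are `CCCC1=NN=NC1(C)C` for propyl and `COCC1=NN=NC1(C)C` for methoxymethyl. Comparing the two ends of the step, the reaction energy in electronic energy between the separate, relaxed molecules of the two sides at ωB97M-V/def2-TZVP//B3LYP-D3(BJ)/def2-SVP in the gas phase for the propyl member, -18.1 kcal/mol, is higher than that for the methoxymethyl member, -20.7 kcal/mol.

One further pair of barriers to keep beside the earlier one: the barrier in electronic energy above the separated molecules at B3LYP-D3(BJ)/def2-SVP in the gas phase for the methoxymethyl member, 12.9 kcal/mol, is lower than that for the propyl member, 16.3 kcal/mol.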